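The ring of atoms in which the bonds change, five atoms at the saddle point, runs through the labels of `C[C:4](C)=[S+:3][O-:6].C[C:5]#[C:7]C>>C[C:4]1(C)[S:3][O:6][C:7](C)=[C:5]1C`: from C4 to S3, on to O6, across to C7, on to C5 and across again to C4. The step drawn here, read from left to right, is a 1,3-dipolar cycloaddition of a sulfine (a thiocarbonyl oxide) to an alkyne.

Three of these atoms come from the sulfine `C[C:4](C)=[S+:3][O-:6]`. S3 stands in the middle of this unit and carries a formal positive charge, and O6, bonded to S3, carries a formal negative charge. C4 is joined to S3 by a double bond. Two methyl groups sit on C4, and these are the sole substituents of the sulfine: S3 and O6 bear no further group. C4 and O6 are the two ends of the unit, and they are the atoms at which the new bonds arise.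

The other two ring atoms come from the alkyne `C[C:5]#[C:7]C`. C5 and C7 are joined by a triple bond, and each of them bears one methyl group. No hydrogen stands directly on any of the five reacting atoms; every hydrogen of the system belongs to one of the four methyl groups.

Two bonds form. C4-C5 joins the carbon end of the sulfine to one alkyne carbon, and O6-C7 joins the oxygen end to the other alkyne carbon. Between the drawn structures, C4-S3 drops to a single bond and C5-C7 drops to a double bond. No link between the reacting atoms is severed, and S3 stays bonded to both C4 and O6.

The product `C[C:4]1(C)[S:3][O:6][C:7](C)=[C:5]1C` holds all atoms of both molecules in a five-membered ring that contains sulfur and oxygen as neighbours. C4 is now a ring carbon with four single bonds, to S3, to C5 and to its two methyl groups. C5 and C7 form the double bond of the ring, each still with its methyl group, and C7 is bonded to O6. Formal charges stand on no atom of the product.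

At B3LYP-D3(BJ)/def2-SVP in the gas phase: electronic energies, counted from the complex of the two partners; a bond's progress is the share made of its change in Wiberg bond order between the path's two ends. This step's barrier is 24.0 kcal/mol and its reaction energy -48.4 kcal/mol. The saddle point in numbers: C4-C5 2.25 Å (bond order 0.33) and O6-C7 2.16 Å (bond order 0.29). On the mean the two forming bonds have come 31% of their way at the saddle point; the 405 steps of its class computed alike show a median of 30%, eight of ten between 28% and 31%: this step lies at the upper edge of that span, within a point of its end. Up to a reaction energy of -57.5 kcal/mol, their median, these steps make up the more downhill half, with saddle points at a median of 29%; the other half at 30%: within a point of each other: in this class the two halves do not part; this step is of the less downhill half. The 87 classes computed alike, cut in three by their median reaction energies: in the most downhill third (-107.9 kcal/mol to -31.5 kcal/mol) the classes' saddle points lie at a median of 27%, in the middle third at 39%, in the third at the uphill end (-9.5 kcal/mol to +39.7 kcal/mol) at 51%; this step's class, at -57.5 kcal/mol, is of the first third; for related steps textbooks know this direction, the more downhill the earlier the saddle point, as the Hammond postulate. In this step's class the bonds have come within 2 points of the class's median in eight of ten or more of the steps: so much to allow for on a next step of the class. Oxidised sulfur needs a larger basis than def2-SVP. For steps of this kind the more reliable ωB97M-V/def2-TZVP puts the reaction energy about 8 kcal/mol higher than B3LYP-D3(BJ)/def2-SVP does, which would make it about -40 kcal/mol for this step. ωB97M-V/def2-TZVP also gives this step a barrier of 30.9 kcal/mol. At ωB97M-V/def2-TZVP the median reaction energy for this step's class would be about -50 kcal/mol in place of -57.5 kcal/mol.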